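The forecaster thought first of a loss of carbon monoxide tied to a shift of the carbamoyl group from carbon to oxygen. For my own reference, the labelled reaction is `N[C:1](=O)[C:6](=[O:3])[CH2:7][C:8](O)=[O:4]>>[O+:3]#[C-:6].N[C:1](=O)[O:4][C:8](O)=[CH2:7]`. Reading the drawn structures: in the reactant `N[C:1](=O)[C:6](=[O:3])[CH2:7][C:8](=[O:4])O`, the ketone carbon C6 is bonded to the amide carbon C1 on one side and to the methylene carbon C7 on the other. In the products, C6 and O3 are carbon monoxide, `[C-:6]#[O+:3]`, and C1 is bonded to O4 in `[CH2:7]=[C:8](O)[O:4][C:1](N)=O`. C1-C6 breaks, C7-C6 breaks, and C1-O4 forms. The reacting atoms make a ring of five atoms at the saddle point.

Now the reasoning of the forecast. The forecaster reasoned that two strong carbon-carbon bonds would have to be loosened at once while only one carbon-oxygen bond was being made. It reasoned that the migrating carbon would have to sit bridged between its old partner and its new one, and that the amide nitrogen would give such a carbon no real help. The forecaster judged the acid oxygen a weak nucleophile. It thought that the enol-type product would be less stable than the acid, so the product side was expected to lie above the reactant even with a stable diatomic released. On that reasoning the forecaster expected a very high barrier. It also expected a late transition state, with the bond from the methylene carbon to the leaving carbon expected to be largely gone and the new carbon-oxygen bond expected to be already substantially made.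

Geometry next. The calculation gives lengths of 1.71 Å for C1-O4 and 1.96 Å for C1-C6 and 2.16 Å for C7-C6 at the transition state. Of the two breaking bonds, C1-C6 at the transition state, 1.96 Å, is shorter than C7-C6, 2.16 Å.

For bond orders I need the definitions written down: the charges are IAO charges and the bond orders are of Wiberg's kind, in the IAO basis, at B3LYP-D3(BJ)/def2-SVP on the data set's geometries. On how far each bond has come: C1-O4 has made 52% of its change in bond order at the transition state, and C1-C6 has made 51% of its change in bond order. For the pair at the migrating carbon, at the transition state, C1-O4 and C1-C6 are about equally far along. For the remaining bond, C7-C6 has made 64% of its change in bond order at the transition state. Over the whole set, on average the three forming and breaking bonds stand at 56% of their change in bond order. The departing unit shows a C6-O3 bond order of 2.27, and the part that stays shows a C8-O4 bond order of 1.30 and a C7-C8 bond order of 1.38.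

Energies need their convention before anything else: barriers are counted from the reactant as the data set optimised it on its own; unless something else is named they are given in electronic energy, in the gas phase, at B3LYP-D3/TZVP. The energies are the RGD1 data set's own, at B3LYP-D3/TZVP; the set assigned the saddle point to this reaction with a trained classifier and reports no path followed from it at a DFT level; bond orders and charges are ours, at B3LYP-D3(BJ)/def2-SVP on the data set's geometries. The calculation gives a 70.8 kcal/mol barrier in electronic energy at B3LYP-D3/TZVP in the gas phase (above the reactant as the data set optimised it on its own). Between the two sides it gives a reaction energy of 28.0 kcal/mol in electronic energy at B3LYP-D3/TZVP in the gas phase (between the molecules of the two sides, each as the data set optimised it on its own). For the back reaction it gives a 42.8 kcal/mol reverse barrier in electronic energy at B3LYP-D3/TZVP in the gas phase (above the separate products, each as the data set optimised it on its own).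

Verdicts, item by item. On the height: the blind forecast of 66.0 kcal/mol for the barrier in electronic energy at B3LYP-D3/TZVP in the gas phase (above the reactant as the data set optimised it on its own) came out 4.8 kcal/mol too low. On the position of the saddle point: the blind forecast that the transition state would be late does not hold: the transition state is central. On the forming bond: the blind forecast of 1.92 Å for C1-O4 at the transition state came out 0.21 Å too long. On the bond to the methylene carbon: the forecast of 2.12 Å for C7-C6 came out 0.04 Å too short, which counts as a hit.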